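`C[C:6]#[N+:2][CH2-:8].C[C:4]#[C:3]c1c(F)c(F)c(F)c(F)c1F`

C6-C4 and C8-C3 are the bonds to be made in `C[C:6]#[N+:2][CH2-:8].C[C:4]#[C:3]c1c(F)c(F)c(F)c(F)c1F>>C[C:6]1=[N:2][CH2:8][C:3](c2c(F)c(F)c(F)c(F)c2F)=[C:4]1C`. As drawn, from left to right, this step is a 1,3-dipolar cycloaddition of a nitrile ylide to an alkyne.

What does the ylide bring to these bonds? It offers a chain of three reacting atoms: C6, N2 and C8. C6 bears a methyl group and is joined to N2 by a triple bond. N2 carries the formal positive charge and is singly bonded to C8, a methylene end with the formal negative charge.

What does the alkyne bring? Its triple bond C4-C3 joins two carbons that bear no hydrogen. C4 bears a methyl group, and C3 bears a pentafluorophenyl ring.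

Which end of the ylide meets which end of the alkyne? The methylene end C8 meets C3, the carbon with the pentafluorophenyl ring, and C6 meets C4, the carbon with the methyl group.

Is any bond broken outright? The drawing shows none that is lost. C4-C3 is drawn triple in the alkyne and double in the product, and the nitrogen-carbon triple bond of the ylide is likewise drawn double in the product.

What is new in the product? It holds a five-membered ring of four carbons and one nitrogen, with C8 as its methylene carbon and no formal charge left on N2 or C8.

Counted from the complex of the two partners: electronic energies, gas phase, geometries from B3LYP-D3(BJ)/def2-SVP throughout. At B3LYP-D3(BJ)/def2-SVP this step's barrier is 9.7 kcal/mol, at ωB97M-V/def2-TZVP 11.0 kcal/mol: a move by +1.3 kcal/mol. The class's own record, 42 steps computed alike: a median move of +1.2 kcal/mol, eight of ten from +0.4 kcal/mol to +1.8 kcal/mol: this step lies inside that span. For a next step of this class computed alike, add the class's median to its barrier at B3LYP-D3(BJ)/def2-SVP and allow 0.8 kcal/mol either way for the barrier at ωB97M-V/def2-TZVP: eight of ten or more of the counted steps lay inside. With nothing added this step's barriers at B3LYP-D3(BJ)/def2-SVP and at ωB97M-V/def2-TZVP lie 1.3 kcal/mol apart; once the median is added the distance is 0.1 kcal/mol (the sum: 10.9 kcal/mol): within the allowance. This step is itself among the 42 steps counted.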